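The forecaster's first thought went to the two reactants and the product of this step: `[C:1](CN(Cc1ncn(c1)-c1cc(ncn1)NC(=S)NCC)CC#N)#[CH:2].c1c([N:4]=[N+:8]=[N-:5])ccc(OC)c1>>c1c(ncn1-c1ncnc(c1)NC(NCC)=S)CN(C[c:1]1[cH:2][n:4](-c2ccc(OC)cc2)[n:8][n:5]1)CC#N`. The reaction is a cycloaddition of an azide to a terminal alkyne that gives the 1,4-triazole. In the substrate, C2 is the terminal alkyne carbon with its hydrogen, and C1 carries a methylene group on the amine nitrogen. That nitrogen also bears the cyanomethyl arm and a second methylene group toward the heteroaromatic part. In the anisyl azide, N4 carries the aryl ring, N8 is the central nitrogen and N5 is the terminal one. In the product, C2-N4 and C1-N5 are new bonds. The forecaster had the drawings, the bonds that change, the method and what was asked, but no number.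

The forecaster pictured the step as thermal, uncatalysed and concerted. The forecaster judged the alkyne to be unactivated by conjugation. It thought the cyano group too remote to matter much at the triple bond. The forecaster expected the main cost to be the bending of the azide and the alkyne out of linearity. The methoxy group should make the azide a little richer and should help slightly. Conjugation with the aryl ring should also bring the barrier down slightly. The forecaster reasoned that the large, flexible substrate would add dispersion contact between the anisyl ring and the heteroaromatic parts, and that this contact would bring the barrier down as well.

For the two forming bonds, the forecaster reasoned that the bond to N5 should be the shorter, in the mistaken belief that this end would carry more of the reactive density (an azide's nucleophilic end, with the larger HOMO coefficient, is the substituted nitrogen, here N4). It expected the substituent on C1 to work slightly against this, and it judged that C2-N4 would remain the longer bond.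

Behind both energies and geometries stands OrbMol v2, which is a neural network potential. The potential was built to copy ωB97M-V with def2-TZVPD. A small network taught on related steps at the potential's target DFT level corrected both geometries and energies. Barriers count from the isolated molecules, in gas-phase electronic energy. For the step as drawn, the computation gives a reaction energy that comes to -83.7 kcal/mol between the separated, relaxed molecules of the two sides. The reactants face a barrier that comes to 9.4 kcal/mol. The blind forecast of 18.0 kcal/mol for the barrier lies 8.6 kcal/mol over the calculated value. One initial conformer underlies the barrier.

GFN2-xTB gave the Wiberg bond orders and the charges. The alkyne unit appears with C2-C1 with a bond order of 2.56 at the transition state. The azide chain appears with N4-N8 with a bond order of 1.45 and N8-N5 with a bond order of 2.03. The two new bonds appear with C2-N4 with a bond order of 0.24 and C1-N5 with a bond order of 0.31.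

Distances come next. The bond from the terminal alkyne carbon to the aryl-bearing nitrogen comes with C2-N4 at 1.35 Å in the path's last minimum and a C2-N4 distance of 2.18 Å at the saddle. The forecast of 2.20 Å for C2-N4 is 0.02 Å longer than the calculated value. On the other side of the ring, the calculation returns C1-N5 measuring 1.36 Å at the product end of the path and a C1-N5 distance of 2.06 Å at the saddle. The forecast of 2.08 Å for C1-N5 is 0.02 Å longer than the calculated value.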